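The reaction as drawn is `CC[C:3]#[N+:9][CH2-:6].COC(=O)O[CH:7]=[CH2:4]>>CC[C:3]1=[N:9][CH2:6][C@@H:7](OC(=O)OC)[CH2:4]1`. On the left, an ethyl group sits on C3, which is joined by a triple bond to the positively charged N9; N9 carries C6, a methylene carbon with the negative formal charge. In the other molecule, the oxygen of a methyl carbonate group sits on C7, and C7 is doubly bonded to C4, an unsubstituted methylene end. As drawn, from left to right, this step is a 1,3-dipolar cycloaddition of a nitrile ylide to an alkene. The new bond C3-C4 forms between the ethyl-bearing carbon and the methylene end of the alkene. The new bond C6-C7 forms between the methylene carbon of the ylide and the oxygen-bearing carbon of the alkene. C4-C7 drops to a single bond. The carbon-nitrogen triple bond appears in the product as a double bond, and both formal charges are gone. C3, N9, C6, C7 and C4 make up a five-membered ring, a neutral cyclic imine. C7 carries hydrogen, the carbonate oxygen, C4 and C6, and is drawn with a defined configuration. All barriers rest on electronic energies from B3LYP-D3(BJ)/def2-SVP; no structure was relaxed in a solvent model: each such model acts on the gas-phase geometries as they are; barriers are heights above the separated molecules. For this step a barrier of 2.9 kcal/mol in the gas phase stands beside one of 3.6 kcal/mol in a conductor-like polarizable continuum model of toluene; the shift with the change of medium is +0.7 kcal/mol. With 166 steps of this class counted, the shift of the barrier has +1.0 kcal/mol as its median and +0.5 kcal/mol to +1.5 kcal/mol as the span of eight in ten; this step is one of the counted; it lies within that span. If a further step of this class is in question, the barrier in the conductor-like model of toluene is estimated as the one in the gas phase plus 1.0 kcal/mol; the margin on that is 0.5 kcal/mol, the span's greatest distance from the median; that margin is on the change of medium alone. For the step at hand, 2.9 kcal/mol plus 1.0 kcal/mol gives 3.9 kcal/mol; the calculation in the conductor-like model of toluene gives 3.6 kcal/mol, a distance of 0.3 kcal/mol, inside the margin; with nothing added the gap would be 0.7 kcal/mol.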